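Exam question: which bonds have to be made and broken between the labelled atoms of `C/[CH:7]=[N+:8](/C)[O-:1].c1coc(C[C:5]#[CH:9])n1>>C[C@@H:7]1[N:8](C)[O:1][C:5](Cc2ncco2)=[CH:9]1`, and what sits at those atoms?

The step drawn here, read from left to right, is a 1,3-dipolar cycloaddition of a nitrone to an alkyne.

C7-C9 and O1-C5 have to be made, and both are new sigma bonds between the two molecules. No pair of atoms loses its bond altogether as drawn. C7-N8 drops to a single bond, and C9-C5 drops from a triple to a double bond. The left-hand molecule is the nitrone: C7 carries a methyl group and a hydrogen, N8 carries a methyl group and a formal positive charge, and O1 carries a formal negative charge. The two methyl groups are drawn trans across C7-N8. The second molecule is a terminal alkyne: C9 carries a hydrogen, and C5 carries a methylene group that links it to the carbon between the oxygen and the nitrogen of an oxazole ring. The product is one molecule with a five-membered ring made up of O1, N8, C7, C9 and C5. Oxygen O1 is bonded to the substituted alkyne carbon C5, and C7 to the terminal carbon C9. N8 and O1 carry no formal charge in the product, and C7 is drawn as a stereocentre of defined configuration.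

Both reaction energies are differences between the separate, relaxed molecules of the two sides, product side less reactant side; throughout this class two molecules become one; the geometries, the harmonic frequencies and the energies all come from one level, B3LYP-D3(BJ)/def2-SVP in the gas phase. This step's reaction energy is -51.1 kcal/mol in electronic energy and -46.9 kcal/mol with zero-point energy: a correction of +4.2 kcal/mol. Zero-point energy is what vibrations hold even at absolute zero; two molecules end as one, so free motion has turned into further vibrations, and the product side holds more zero-point energy. Over all 22,029 computed steps in which two molecules become one, whatever their class, none larger than 28 non-hydrogen atoms, the correction has a median of +4.5 kcal/mol, and four in five lie between +3.4 kcal/mol and +5.6 kcal/mol; for a step whose class is not counted, that gives: electronic reaction energy plus 4.5 kcal/mol, margin 1.1 kcal/mol. That count is mostly of cycloadditions, though, and a whole class of any kind can lie outside its margin. The 424 steps counted for this class have their median correction at +3.9 kcal/mol, and four in five of the corrections lie between +3.3 kcal/mol and +4.3 kcal/mol; this step lies inside that range. For a further step of the class: add 3.9 kcal/mol to its electronic reaction energy to obtain the one with zero-point energy; margin 0.6 kcal/mol, that range's farthest reach from its median; neither margin says how accurate a reaction energy is at this level: each measures the spread of the correction. Worked on this step, the rule by the count of molecules gives -46.6 kcal/mol; computed: -46.9 kcal/mol; 0.3 kcal/mol apart, inside the count's margin of 1.1 kcal/mol. The class's rule, worked likewise: -51.1 kcal/mol plus 3.9 kcal/mol gives -47.2 kcal/mol, 0.3 kcal/mol from the computed -46.9 kcal/mol, inside the class's margin of 0.6 kcal/mol; of the two rules neither lands nearer.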